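A: Take the bonds to make and break in `C[N+:1](C)([O-:4])[CH2:6][CH2:2]CCl>>C[N:1](C)[OH:4].ClC[CH:2]=[CH2:6]`: H2-O4 forms, H2-C2 breaks and C6-N1 breaks, while C2-C6 rises to a double bond.

B: Where do those atoms sit in the reactant?

A: N1 carries two methyl groups, O4 and C6, so it is a four-connected nitrogen with a formal plus charge. O4 is joined to N1 alone and bears a formal minus charge.

B: And the carbon chain?

A: C6 is a methylene joined to N1 and C2. C2 is a methylene too: it holds H2, and a chloromethyl group stands on it.

B: So O4 takes a hydrogen from the carbon once removed from N1?

A: Yes, H2 on C2. Nothing else appears on the left of the arrow: O4 and H2 belong to one molecule.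

B: What becomes of the two carbons?

A: C6 gives up N1 and C2 gives up H2. The valence freed at each carbon goes into C2-C6, which is how that single bond becomes a double bond.

B: And what leaves?

A: N1 parts from C6 with its two methyl groups and O4. With the former H2 on O4, that fragment is `CN(C)O`, drawn with no formal charges. The carbon part is `C=CCCl`.

B: Does the chlorine take part?

A: The carbon-chlorine bond is drawn on both sides of the arrow, and the chloromethyl group stays on C2.

B: One molecule in, two out. How high is the barrier to that step?

A: No structure was relaxed in a solvent: each number there rests on single points at the gas-phase geometries and is set against the gas phase; energies are electronic, at B3LYP-D3(BJ)/def2-SVP, the barrier counted from the minimum at the reactant end of the path; 0.5 kcal/mol or less counts as about the same. The calculation gives a barrier of 18.9 kcal/mol in the gas phase.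

B: The conductor-like model raises the barrier by 3.3 kcal/mol in acetonitrile and raises it by 1.8 kcal/mol in toluene.

A: SMD raises the barrier by 2.1 kcal/mol in acetonitrile and raises it by 0.7 kcal/mol in toluene.

B: For acetonitrile SMD leaves the barrier 1.2 kcal/mol below the conductor-like model's, the larger of the two gaps between the models.

A: Charges are IAO charges. As drawn, the named atoms are the nitrogen N1, its oxygen O4, the methylene carbons C6 and C2, and the hydrogen H2 on C2, and at them H2-O4 forms, H2-C2 and C6-N1 break, and C2-C6 rises to a double bond.

B: Signs aside, the named atoms bear 0.15 e less charge at the transition state than at the reactant end of the path.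

A: In every 100 steps computed alike whose named atoms bear over 0.10 e less charge, signs aside, at the transition state, acetonitrile in the conductor-like model lowers the barrier in 31, raises it in 34 and leaves it about the same in 35: this step belongs to the 34 with the higher barrier; in SMD acetonitrile raises this step's barrier. For steps of this kind the more reliable ωB97M-V/def2-TZVP puts the gas-phase barrier about 9 kcal/mol higher than B3LYP-D3(BJ)/def2-SVP does, which would make it about 28 kcal/mol for this step.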